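What can be trusted before any calculation is the drawing: `COC(OC)[C:3]#[N+:4][CH-:8][C:1](C#N)=[CH2:6]>>COC(OC)[C:3]1=[N:4][CH:8]=[C:1](C#N)[CH2:6]1`. On the left, C3 carries a dimethoxymethyl group and is triple-bonded to the positively charged N4. N4 is joined to C8, the carbon with the formal negative charge, and C8 is joined to C1. C1 bears a cyano group and a double bond to the methylene end, C6. As drawn, from left to right, this step is a 1,5-electrocyclisation of a C-vinyl nitrile ylide.

The product is a five-membered ring. C3-C6 is the one bond that forms, and none breaks as drawn. C1-C6 drops to a single bond, C8-C1 rises to a double bond, and C3-N4 is drawn triple on the left and double on the right.

How close have the two ends of the new bond come at the saddle point? The optimised structure has C3-C6 measuring 2.44 Å at the transition state; the closed ring has C3-C6 measuring 1.50 Å at the product end of the path. Is there any bonding at that distance yet? By bond order is meant the Wiberg bond order in the IAO basis, by charge the IAO charge, at B3LYP-D3(BJ)/def2-SVP. The calculation finds a C3-C6 bond order of 0.32 at the transition state, and C3-C6 has made 25% of its change in bond order. What of the bonds in the chain between them? The same structure carries a C1-C6 bond order of 1.51 and a C8-C1 bond order of 1.26. This is an early transition state.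

Does charge shift at the two ends of the new bond? One end has a charge of -0.04 e on C3 at the reactant end of the path and then a charge of 0.04 e on C3 at the transition state. The other has a charge of -0.27 e on C6 at the reactant end of the path and then a charge of -0.30 e on C6 at the transition state.

Is there any hidden intermediate to allow for? The path has a single stage. How high is the climb? Here the level is PBE0-D3(BJ)/def2-SVP//B3LYP-D3(BJ)/def2-SVP in the gas phase, energies are told in electronic energy and a barrier is measured from the reactant at its lowest located minimum, save where something else is named. The computed value is a barrier of 11.1 kcal/mol at PBE0-D3(BJ)/def2-SVP//B3LYP-D3(BJ)/def2-SVP in the gas phase, in electronic energy, above the reactant at its lowest located minimum. Does a continuum medium alter that? At B3LYP-D3(BJ)/def2-SVP, in electronic energy, the SMD (solvation model based on density) continuum model of acetonitrile in place of the gas phase moves the barrier, counted from the reactant at its lowest located minimum, by 0.2 kcal/mol: the two values count as about the same. And where does the step end? The closed ring lies at a -51.8 kcal/mol reaction energy at PBE0-D3(BJ)/def2-SVP//B3LYP-D3(BJ)/def2-SVP in the gas phase, in electronic energy, between the reactant and the product, each at its lowest located minimum.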